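`CC[N:6]=[N+:1]=[N-:8].FC(F)(F)C[C:5]#[CH:9]`

Two bonds have to be made, N6-C5 and N8-C9, in this reaction: `CC[N:6]=[N+:1]=[N-:8].FC(F)(F)C[C:5]#[CH:9]>>CC[n:6]1[n:1][n:8][cH:9][c:5]1CC(F)(F)F`. Every atom of both molecules ends up in the product. As drawn, from left to right, this step is a 1,3-dipolar cycloaddition of an azide to an alkyne.

Reading the drawing as a scheme, I find the ethyl group on N6 at one end of the azide chain. On the alkyne, C5 carries a methylene bearing a trifluoromethyl group, and C9 is the terminal carbon with its hydrogen. C5-C9 starts as the triple bond, and N1-N8 starts as a link in the azide chain. Both stand in the ring of the product. That ring runs N6, N1, N8, C9, C5, which makes five atoms, with the two side chains on neighbouring atoms N6 and C5.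

What anyone planning this step wants to know is how high the saddle point stands above the two starting molecules. And how much does that number depend on the level of theory? The saddle point and the minima on both sides were optimised at B3LYP-D3(BJ)/def2-SVP, and each other level is a single point on those geometries. What follows is electronic energy at B3LYP-D3(BJ)/def2-SVP in the gas phase, with each barrier counted from the separated molecules, wherever nothing else is named.

The saddle point stands at a barrier of 13.3 kcal/mol above the separated molecules, in electronic energy at B3LYP-D3(BJ)/def2-SVP in the gas phase. Next comes a barrier of 13.1 kcal/mol above the separated molecules, in electronic energy at PBE0-D3(BJ)/def2-SVP//B3LYP-D3(BJ)/def2-SVP in the gas phase. The third figure for this saddle point is a barrier of 20.9 kcal/mol above the separated molecules, in electronic energy at ωB97X-D/def2-TZVP//B3LYP-D3(BJ)/def2-SVP in the gas phase.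

Now the other end of the step, the finished ring against the starting azide and alkyne. The first figure here is a reaction energy of -76.8 kcal/mol between the separate, relaxed molecules of the two sides, in electronic energy at B3LYP-D3(BJ)/def2-SVP in the gas phase. Beside it stands a reaction energy of -86.0 kcal/mol between the separate, relaxed molecules of the two sides, in electronic energy at PBE0-D3(BJ)/def2-SVP//B3LYP-D3(BJ)/def2-SVP in the gas phase. The third is a reaction energy of -75.0 kcal/mol between the separate, relaxed molecules of the two sides, in electronic energy at ωB97X-D/def2-TZVP//B3LYP-D3(BJ)/def2-SVP in the gas phase.

Each barrier can now be set against the one from the level that produced the geometries. Start with the level that keeps the basis set. In electronic energy in the gas phase, the change from B3LYP-D3(BJ)/def2-SVP to PBE0-D3(BJ)/def2-SVP//B3LYP-D3(BJ)/def2-SVP moves the barrier, counted from the separated molecules, by 0.2 kcal/mol: the two values count as about the same. Then comes the level that changes the basis set as well. In electronic energy in the gas phase, the change from B3LYP-D3(BJ)/def2-SVP to ωB97X-D/def2-TZVP//B3LYP-D3(BJ)/def2-SVP raises the barrier, counted from the separated molecules, by 7.6 kcal/mol.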